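The forecaster could see only the structures and the bonds that change; it could see no number of the calculation. The step on the page is `CC(C)/[CH:7]=[S+:8]/[O-:4].C1CC1[CH:1]=[CH2:3]>>CC(C)[C@@H:7]1[S:8][O:4][C@H:1](C2CC2)[CH2:3]1`. The step drawn here, read from left to right, is a 1,3-dipolar cycloaddition of a sulfine (a thiocarbonyl oxide) to an alkene. Partner A is `CC(C)/[CH:7]=[S+:8]/[O-:4]`, which bears O4, C7 and S8, and partner B is `[CH2:3]=[CH:1]C1CC1`, which bears C1 and C3.

Reading the drawing is quick work. C7 carries the isopropyl group and a double bond to S8, and S8 carries O4, with a formal plus on sulfur and a formal minus on oxygen. C1 carries the cyclopropyl group, and C3 is the bare methylene end of the alkene. Two new bonds form, C7-C3 and O4-C1, and they close a five-membered ring of C7, S8, O4, C1 and C3. The C7-S8 double bond drops to a single bond, and the C3-C1 double bond drops to a single bond as well.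

The forecaster reasoned that the step should be well downhill, since two sigma bonds replace two pi bonds. The forecaster thought partner A neither strongly electron-poor nor strongly electron-rich. It judged the cyclopropyl group to be a weak donor. From these two judgements the forecaster inferred its figure for the barrier. The forecaster reasoned that the cyclopropyl group would push electron density toward C3. It expected C3 to seek C7, and it reasoned that the neighbouring positive sulfur would give C7 some positive character. The forecaster expected O4 to close onto C1 and expected the carbon-carbon bond to be the more developed one. It thought the oxygen-carbon bonding at this stage would be largely electrostatic, so it expected O4-C1 to stay the longer of the two forming bonds. The forecaster concluded from the downhill energy and the moderately stretched forming bonds that the transition state would be central.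

Now the calculation. What follows is electronic energy at ωB97M-V/def2-TZVP on geometries from B3LYP-D3(BJ)/def2-SVP in the gas phase wherever nothing else is named, with each barrier counted from the separated molecules. The path computed for this step runs through the endo saddle point, though the exo one is lower in energy. How high is the climb? On the geometries optimised at B3LYP-D3(BJ)/def2-SVP, the saddle point's and those of the minima on both sides, the barrier in electronic energy above the separated molecules in the gas phase comes to 8.1 kcal/mol at B3LYP-D3(BJ)/def2-SVP, 13.5 kcal/mol at M06-2X/6-311+G(d,p), 7.9 kcal/mol at PBE0-D3(BJ)/def2-SVP, 16.3 kcal/mol at ωB97X-D/6-311+G(d,p) and 20.1 kcal/mol at ωB97M-V/def2-TZVP. The blind forecast of 16.0 kcal/mol for the barrier in electronic energy above the separated molecules at ωB97M-V/def2-TZVP//B3LYP-D3(BJ)/def2-SVP in the gas phase was 4.1 kcal/mol too low. For the whole step, the calculation has a -37.3 kcal/mol reaction energy in electronic energy between the separate, relaxed molecules of the two sides at ωB97M-V/def2-TZVP//B3LYP-D3(BJ)/def2-SVP in the gas phase.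

What does it cost to bend the two molecules into shape? On that cost, the 17.1 kcal/mol of electronic energy to distort partner A, the 8.1 kcal/mol of electronic energy to distort partner B and the electronic interaction energy of -17.1 kcal/mol between them add up to the barrier of 8.1 kcal/mol in electronic energy above the separated molecules at B3LYP-D3(BJ)/def2-SVP in the gas phase. Which pairing of orbitals sits closer in energy? The gap from the HOMO of partner A to the LUMO of partner B at B3LYP-D3(BJ)/def2-SVP, 7.0 eV, is larger than the gap from the HOMO of partner B to the LUMO of partner A at B3LYP-D3(BJ)/def2-SVP, 4.6 eV.

Next comes the geometry of the saddle point. The optimised structure has C7-C3 at 2.11 Å at the transition state. The forecast of 2.20 Å for C7-C3 was 0.09 Å too long, which counts as a hit. At the oxygen end, the same structure has O4-C1 at 2.34 Å. The forecast of 2.50 Å for O4-C1 was 0.16 Å too long. The finished ring has C7-C3 at 1.53 Å at the product end of the path and O4-C1 at 1.44 Å.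

The bond orders are of Wiberg's kind, in the IAO basis and the charges are IAO charges, at B3LYP-D3(BJ)/def2-SVP. What has happened to the charge by the saddle point? Partner B has given up 0.14 e of charge at the transition state, and partner A has taken up 0.14 e of charge at the transition state. The bonds already present in the partners show C7-S8 with a bond order of 1.27 at the transition state, C3-C1 with a bond order of 1.48 and S8-O4 with a bond order of 1.13. The new bonds show C7-C3 with a bond order of 0.45 and O4-C1 with a bond order of 0.26. Along the path the bonds change in one stage. Measured as distance covered, C7-C3 has covered 45% of the way to its product bond order at the transition state, and O4-C1 has covered 28% of the way to its product bond order. On average the two forming bonds stand at 36% of their change in bond order, and the calculation gives a synchronicity of 0.76 at the transition state. As for the saddle point's place on the path, the blind forecast that the transition state would be central does not hold: the transition state is early.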